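The reactant `C[CH:6]([C:7]#[C:8][NH2:3])[CH2:9]N` carries three different groups on the saturated carbon C6: a methyl group, the aminomethyl arm that begins at C9, and the alkyne carbon C7. The triple bond runs from C7 to C8, and C8 bears the amino nitrogen N3. C9 is a methylene carbon with an amino group of its own, which takes no part in the bond changes. In the product `C/[CH:6]=[C:7](\[C-:8]=[NH2+:3])[CH2:9]N` the aminomethyl arm has changed its point of attachment. C6-C9 breaks and C9-C7 forms, so the arm moves from one carbon to its neighbour. As drawn, C6-C7 rises to a double bond. The drawn product also places a negative formal charge on C8 and a positive one on N3, with a double bond between them and a single bond from C7 to C8.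

At the saddle point C6, C7 and C9 form a three-membered ring of reacting atoms, while a bond that changes lies outside that ring, toward C8 and N3. The saddle point and the minima on both sides were optimised at B3LYP-D3(BJ)/def2-SVP; every other level enters as a single point on those geometries.

Two questions are open. How high is the barrier for moving a carbon substituent across in this way? And by how much does the number differ when the energies are taken at the other levels? One convention applies to all that comes next: barriers are counted from the minimum at the reactant end of the path; unless something else is named they are given in electronic energy, in the gas phase, at B3LYP-D3(BJ)/def2-SVP.

The shifts are taken before the barriers. For the second level, set against B3LYP-D3(BJ)/def2-SVP, B3LYP/def2-SVP//B3LYP-D3(BJ)/def2-SVP raises the barrier, counted from the minimum at the reactant end of the path, by 1.4 kcal/mol, both in electronic energy in the gas phase. For the remaining level of this study, set against B3LYP-D3(BJ)/def2-SVP, ωB97M-V/def2-TZVP//B3LYP-D3(BJ)/def2-SVP raises the barrier, counted from the minimum at the reactant end of the path, by 5.7 kcal/mol, both in electronic energy in the gas phase.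

The barriers themselves come in the same order of levels: with the saddle point and the minima on both sides kept as optimised at B3LYP-D3(BJ)/def2-SVP, the barrier in electronic energy above the minimum at the reactant end of the path in the gas phase comes to 67.8 kcal/mol at B3LYP-D3(BJ)/def2-SVP, 69.2 kcal/mol at B3LYP/def2-SVP and 73.5 kcal/mol at ωB97M-V/def2-TZVP.

The reaction energies are a separate matter. At the geometry's own level the calculation finds a reaction energy in electronic energy between the minima at the two ends of the path at B3LYP-D3(BJ)/def2-SVP in the gas phase that comes to 12.9 kcal/mol. The single points at the second level yield a reaction energy in electronic energy between the minima at the two ends of the path at B3LYP/def2-SVP//B3LYP-D3(BJ)/def2-SVP in the gas phase that comes to 13.7 kcal/mol. The last of the three levels returns a reaction energy in electronic energy between the minima at the two ends of the path at ωB97M-V/def2-TZVP//B3LYP-D3(BJ)/def2-SVP in the gas phase that comes to 13.6 kcal/mol.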